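`C[C@H:2]1[O:5][C:7](=O)[CH2:3][CH:9]=[C:6]1c1cccc(C#N)c1`

C3-C7 and C2-O5 are the two bonds that have to break, and no bond forms between atoms that are apart in the reactant. The remaining changes sit on bonds that are already there: C3-C9 rises to a double bond, C6-C2 rises to a double bond, O5-C7 rises to a double bond, and C9-C6 drops to a single bond. With the reacting atoms labelled, the whole change reads `C[C@H:2]1[O:5][C:7](=O)[CH2:3][CH:9]=[C:6]1c1cccc(C#N)c1>>C/[CH:2]=[C:6](\c1cccc(C#N)c1)[CH:9]=[CH2:3].O=[C:7]=[O:5]`.

The starting material, `C[C@H:2]1[O:5][C:7](=O)[CH2:3][CH:9]=[C:6]1c1cccc(C#N)c1`, is built around a six-membered ring of one oxygen and five carbons, with a separate benzene ring attached to it. Walk round the ring by its labels. O5 is the ring oxygen, and C7 is the carbonyl carbon bonded to it, which makes this a ring ester. C7 carries its second oxygen outside the ring. C3 is a methylene group joining C7 to C9. C9 carries one hydrogen and shares the ring's double bond with C6. C6 carries the benzene ring, and a cyano group stands meta on that ring. C2 closes the circle between C6 and O5. It carries a methyl group and one hydrogen, and it is the one stereocentre of the molecule.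

Two molecules come out. One is `O=[C:7]=[O:5]`, carbon dioxide, made of C7, O5 and the carbonyl oxygen. The other is the open-chain diene `[CH2:3]=[CH:9]/[C:6](=[CH:2]/C)c1cccc(C#N)c1`. Along its chain, C3 is now a terminal methylene end, and C9 keeps its one hydrogen. C6 keeps the benzene ring with its cyano group, and C2 keeps the methyl group and its hydrogen. The stereocentre at C2 is gone. In its place the double bond between C6 and C2 has a defined geometry, and as drawn the methyl group and the benzene ring stand on the same side of it.

As drawn, this reaction is a retro-hetero-Diels-Alder loss of carbon dioxide from a 3,6-dihydro-2-pyranone to a diene; a card of that class is counted over 55 such reactions that we have computed ourselves, each with a path that joins its two ends; all of them are computed here along the path that forms the new stereogenic double bond in the (Z) form, and start from a 3,6-dihydro-2-pyranone with groups at position 6 and on the double bond; the card was counted without this reaction, of which the same holds. The level is ωB97M-V/def2-TZVP//B3LYP-D3(BJ)/def2-SVP in the gas phase, the energies are electronic, and a barrier counts from the minimum at the reactant end of the path. From 42.1 kcal/mol to 50.2 kcal/mol run the middle eight tenths of the card's barriers; their median, 46.4 kcal/mol, is what the card estimates for this reaction. How far such an estimate carries, the members show: left out in turn and given the median of the others, they are missed by 2.9 kcal/mol on the mean; for 31% of them the estimate lies within two kcal/mol. Computed for this reaction itself, the barrier is 42.3 kcal/mol. Against the card's middle eight tenths this barrier lies inside the span. The estimate is 4.1 kcal/mol too high; this miss is larger than the card's mean error, 2.9 kcal/mol. At the saddle point, C3-C7 measures 1.72 Å to 1.79 Å in eight of ten of the card's reactions; the estimate, their median, is 1.76 Å, the calculated length 1.77 Å, 0.01 Å apart; C2-O5 measures 2.19 Å to 2.29 Å in eight of ten of the card's reactions; the estimate, their median, is 2.25 Å, the calculated length 2.20 Å, 0.05 Å apart. By how far its bonds have changed, this is a central transition state.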